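How far along is the transition state in this step, and how high is the climb to it: `C[N-:9][N+:4]#[C:2]c1ccc(F)cc1.CS[C:1]#[C:5]C>>CS[c:1]1[c:2](-c2ccc(F)cc2)[n:4][n:9](C)[c:5]1C`?

The forecaster thought that the substituents would decide the shape of the transition state. Before we follow that thought, let us name what is on the page. The step drawn here, read from left to right, is a 1,3-dipolar cycloaddition of a nitrile imine to an alkyne. Partner A is `C[N-:9][N+:4]#[C:2]c1ccc(F)cc1`, which bears C2, N4 and N9, and partner B is `C[C:5]#[C:1]SC`, which bears C1 and C5.

Now read the drawing with me. In partner A, N4 stands between C2 and N9; C2 carries the fluorophenyl group and N9 carries a methyl group. In partner B, C1 carries the methylthio group and C5 carries a methyl group. C2-C1 forms and N9-C5 forms, so the product has a ring of five atoms: C1, C2, N4, N9 and C5.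

With that in view, we can retrace the forecast step by step. The forecaster reasoned that the methylthio group should act as a strong donor and leave C1 the more electrophilic alkyne carbon. It reasoned that C2 would be the more reactive end of the dipole, and that the fluorophenyl group would help that carbon accept density. The forecaster concluded that C2-C1 should be the more advanced bond at the transition state, with N9-C5 lagging. The forecaster judged that both forming bonds should still be longer than in the product, and that the transition state should sit between early and late, in a central position.

The barrier came from the same reasoning. The forecaster argued that this pairing puts the electrophilic alkyne carbon on the dipole carbon and away from the nucleophilic nitrogen, so the electronic match should be only moderate. It expected a barrier above that of a well matched pair, and it reasoned that the high reactivity of the dipole would keep the climb in check. Binding in the complex should add to the climb as well.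

Now we leave the forecast and turn to the calculation, starting with the height of the climb. Unless something else is named, barriers are counted from the complex of the two partners and given in electronic energy, in the gas phase, at B3LYP-D3(BJ)/def2-TZVP//B3LYP-D3(BJ)/def2-SVP. The climb comes out as a 12.0 kcal/mol barrier in electronic energy above the complex of the two partners at B3LYP-D3(BJ)/def2-TZVP//B3LYP-D3(BJ)/def2-SVP in the gas phase. The blind forecast of 13.5 kcal/mol for the barrier in electronic energy above the complex of the two partners at B3LYP-D3(BJ)/def2-TZVP//B3LYP-D3(BJ)/def2-SVP in the gas phase lies 1.5 kcal/mol over the calculated value and counts as a hit. Over the whole step, the calculation arrives at a reaction energy that comes to -97.2 kcal/mol in electronic energy between the minima at the two ends of the path at B3LYP-D3(BJ)/def2-TZVP//B3LYP-D3(BJ)/def2-SVP in the gas phase.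

Let us go to the geometry of the saddle point, one contact at a time. The optimised structure has C2-C1 measuring 2.41 Å at the transition state. The forecast of 2.22 Å for C2-C1 is 0.19 Å shorter than the calculated value. The contact between nitrogen and carbon comes next, with N9-C5 measuring 2.36 Å. The forecast of 2.55 Å for N9-C5 is 0.19 Å longer than the calculated value. For scale, the two new bonds appear in the finished ring as C2-C1 measuring 1.44 Å at the product end of the path and N9-C5 measuring 1.36 Å.

What about the course of the path? The path runs in one stage, and along the path C2-C1 and N9-C5 change together.

Then come the electrons. Charges are IAO charges and bond orders are Wiberg bond orders in the IAO basis, at B3LYP-D3(BJ)/def2-SVP. Between the two partners, the gap from the HOMO of partner B to the LUMO of partner A at B3LYP-D3(BJ)/def2-SVP, 4.3 eV, is smaller than the gap from the HOMO of partner A to the LUMO of partner B at B3LYP-D3(BJ)/def2-SVP, 6.1 eV. At the saddle point, partner A has given up 0.08 e of charge at the transition state, and partner B has taken up 0.08 e of charge at the transition state.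

How far have the bonds come? The new contacts stand with C2-C1 with a bond order of 0.20 at the transition state and N9-C5 with a bond order of 0.20. The bonds already present in the partners come with N4-N9 with a bond order of 1.45, C2-N4 with a bond order of 2.07 and C1-C5 with a bond order of 2.49. Measured as progress, C2-C1 has covered 16% of the way to its product bond order, and N9-C5 has covered 16% of the way to its product bond order. At the transition state, C2-C1 and N9-C5 are about equally far along. So the forecast that C2-C1 would be the more advanced bond does not hold. On average the two forming bonds stand at 16% of their change in bond order at the transition state. As for the look of the transition state, the blind forecast that the transition state would be central does not hold: this is an early transition state.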